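Seeing `C/[N+:7]([CH2-:6])=[CH:4]\C.C/[CH:8]=[CH:3]/OC(F)(F)F>>C[N:7]1[CH2:6][C@H:3](OC(F)(F)F)[C@@H:8](C)[C@H:4]1C`, the forecaster reasoned that electrons would flow from the ylide into the alkene.

The step drawn here, read from left to right, is a 1,3-dipolar cycloaddition of an azomethine ylide to an alkene.

Partner A is `[CH2-:6]/[N+:7](C)=[CH:4]/C`, which bears C4, C6 and N7, and partner B is `C/[CH:8]=[CH:3]/OC(F)(F)F`, which bears C3 and C8.

Before going on, I read the drawing once for myself. In partner A, N7 carries a methyl group and stands between C4 and C6. C4 also carries a methyl group, while C6 is a bare methylene end with the formal negative charge, and N7 has the formal positive one. In partner B, C8 carries a methyl group and C3 bears the trifluoromethoxy group. Two bonds form, C4-C8 and C6-C3, and they close a five-membered ring. The drawn double bonds C4-N7 and C8-C3 each drop to a single bond.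

Now the forecaster's line of thought, kept short. The forecaster judged partner A to be strongly nucleophilic. The forecaster thought the trifluoromethoxy group would withdraw electrons inductively. It reasoned that the oxygen lone pair would donate into the double bond all the same. The methyl group on C8 was thought to be a weak donor. The forecaster concluded that partner B would be an unactivated acceptor and that the pairing would be mismatched. It also reasoned that the high reactivity of the ylide should keep the barrier in check. From these points it guessed a single value for the barrier above the complex.

The two new bonds were expected to be unequal. The forecaster reasoned that C6 would be the most electron-rich end of the ylide. It reasoned that C3 should be the alkene carbon best able to accept electron density. The forecaster thought the contact between them would be open, with a methyl group on neither carbon. The methyl groups on C4 and C8 were thought to get in each other's way. The forecaster expected C6-C3 to be the shorter, more developed bond and C4-C8 to be clearly longer. The forecaster reasoned that an exothermic step with a very reactive dipole would put the transition state before the midpoint. It concluded that both bonds would still be long and that the transition state would be early.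

Now for the calculation, and a convention to remember when rereading these notes: unless the sentence names something else, read every energy as electronic energy at ωB97M-V/def2-TZVP on geometries from B3LYP-D3(BJ)/def2-SVP in the gas phase and every barrier as measured from the complex of the two partners.

How high is the climb? The calculation gives a barrier of 3.2 kcal/mol at ωB97M-V/def2-TZVP//B3LYP-D3(BJ)/def2-SVP in the gas phase, in electronic energy, above the complex of the two partners.

The blind forecast of 13.0 kcal/mol for the barrier in electronic energy above the complex of the two partners at ωB97M-V/def2-TZVP//B3LYP-D3(BJ)/def2-SVP in the gas phase was 9.8 kcal/mol too high.

Next comes a reaction energy of -68.4 kcal/mol at ωB97M-V/def2-TZVP//B3LYP-D3(BJ)/def2-SVP in the gas phase, in electronic energy, between the minima at the two ends of the path.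

What do the two partners look like to each other? For the frontier orbitals, the gap from the HOMO of partner A to the LUMO of partner B at B3LYP-D3(BJ)/def2-SVP, 4.0 eV, is smaller than the gap from the HOMO of partner B to the LUMO of partner A at B3LYP-D3(BJ)/def2-SVP, 7.2 eV.

Then the price of getting the partners into shape: the electronic distortion energy of partner B at B3LYP-D3(BJ)/def2-SVP in the gas phase, 5.5 kcal/mol, is larger than that of partner A, 3.8 kcal/mol.

Set against that stands an electronic interaction energy of -14.5 kcal/mol between the two distorted partners at the transition state at B3LYP-D3(BJ)/def2-SVP in the gas phase.

On to the geometry, one forming bond at a time. The optimised saddle point has C4-C8 at 2.53 Å at the transition state.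

The forecast of 2.40 Å for C4-C8 was 0.13 Å too short, which counts as a hit.

The other forming bond stands at C6-C3 at 2.51 Å.

The forecast of 2.15 Å for C6-C3 was 0.36 Å too short.

For reference, the finished ring has C4-C8 at 1.57 Å at the product end of the path and C6-C3 at 1.54 Å.

How far has everything come at the saddle point? One definition for these notes: by bond order is meant the Wiberg bond order in the IAO basis, by charge the IAO charge, at B3LYP-D3(BJ)/def2-SVP.

Between the partners, partner A has given up 0.15 e of charge at the transition state, and partner B has taken up 0.15 e of charge at the transition state.

The new contacts show C4-C8 with a bond order of 0.21 at the transition state and C6-C3 with a bond order of 0.22.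

Inside the partners, the same structure has C4-N7 with a bond order of 1.33, C6-N7 with a bond order of 1.33 and C8-C3 with a bond order of 1.66.

The two forming bonds have made 19% of their change in bond order on average.

The blind forecast that the transition state would be early holds: this is an early transition state.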